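`CC(C)c1ccc(/C=C/[C:4]([NH:5][c:2]2n(C)cc[n:1]2)=[O:6])cc1`

Start with the neighbours of the bond. C4 holds O6 and a vinyl arm that runs out to a benzene ring with an isopropyl group at its far end. N5 holds H5 and C2 of an imidazole ring, and C2 in turn sits between the bare N1 and a nitrogen carrying a methyl group.

`CC(C)c1ccc(/C=C/[C:4]([NH:5][c:2]2n(C)cc[n:1]2)=[O:6])cc1`

The neural network potential OrbMol v2 provided the structures and energies. The moving part is C4-N5, the bond from the carbonyl carbon to the nitrogen bearing the ring. No bond forms or breaks: this is a rotation about the bond from carbon to nitrogen in an N-aryl amide. Forecast first, then the results.

The forecaster had the kind of step, the drawing and a short note on the start, and no number. It took the start as the usual amide shape, with C2 beside O6, H5 pointing away, and the imidazole lying almost in the amide plane with N1 on the H5 side, since a lone pair next to O6 seemed repulsive. It reasoned that turning about C4-N5 stripped the N5 lone pair of its overlap with the carbonyl, while donation from N5 into the electron-poor C2 repaid part of that loss. The styryl arm already fed the carbonyl and eased its demand on N5, and the polar start gained no extra help in the gas phase, which together kept the barrier below that of a plain alkyl amide. For the end form it pictured H5 beside O6 and the ring facing the vinyl group, crowded enough to twist the ring and cost it some conjugation, and it placed that form above the start. At the transition state it saw N5 pyramidal and C4-N5 stretched toward a single bond.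

Now the calculation. In the first minimum C2 stands on the side of O6, and in the second minimum H5 does. Gas-phase electronic energy is meant, measured from the first minimum. The turn takes a climb of 14.5 kcal/mol to the saddle point. The path was followed from one starting conformer. The step ends 1.3 kcal/mol above its start, leaving 13.2 kcal/mol for the reverse step. On the barrier the forecaster offered 15.0 kcal/mol, which is 0.5 kcal/mol too high. For the end minus the start the guess stood at 3.5 kcal/mol, 2.2 kcal/mol too high.

On to the geometry. C4-N5 is 1.38 Å in the first minimum, 1.46 Å in the transition state and 1.38 Å in the second minimum. The guess of 1.44 Å for the axis at the saddle point came out 0.02 Å too short. The angle sum at N5 moves from 353° through about 335° in the transition state to 359°. The group joined through N5-C2 turns as well: the tilt about N5-C2, counted from flat, moves from about 55° through about 85° at the transition state to about 65°. The imidazole thus starts further out of the amide plane than the forecaster had guessed. The torsion O6-C4-N5-H5 passes from about -155° in the first minimum to 70° in the transition state and to about 15° in the second minimum. The dihedral angle O6-C4-N5-C2 reads -58° in the transition state, against about -10° in the first minimum and about -175° in the second minimum. At the saddle point both groups on N5 lean toward O6, one on each face of the carbonyl plane. Just one of the two paths over the top was followed. C4-O6 is 1.22 Å in the first minimum, 1.21 Å in the transition state and 1.22 Å in the second minimum. OrbMol v2 imitates ωB97M-V in def2-TZVPD.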